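`C[C:8](C)=[C:7]=O.c1csc([C:4]#[CH:6])c1>>C[C:8]1(C)[C:7](=O)[C:4](c2cccs2)=[CH:6]1`

`C[C:8](C)=[C:7]=O.Cl[C:4]#[CH:6]>>C[C:8]1(C)[C:7](=O)[C:4](Cl)=[CH:6]1`

The two reactions shown share their class: either one, taken from left to right as drawn, is a [2+2] cycloaddition of a ketene with an alkyne to a cyclobutenone.

The single change between the two reactions is the group on C4: a 2-thienyl group in the 2-thienyl member, a chlorine atom in the chloro member. On the left-hand side of each member stand two separate molecules. One is the ketene, whose C8 carries two methyl groups and is double-bonded to C7, which is in turn double-bonded to oxygen. The other is the alkyne, with a triple bond between C4 and C6 and a hydrogen on C6. On the right-hand side of each member stands one molecule, a cyclobutenone whose four-membered ring consists of C8, C7, C4 and C6. The right-hand side has two bonds that the left-hand side lacks: C8-C6 and C7-C4, the new bonds that close the ring. No link between two atoms is gone: C8-C7 drops to a single bond, and C4-C6 drops to a double bond. The changed group stands directly on C4, an atom whose bonds change, on both sides. The 2-thienyl group is attached through the ring carbon next to its sulfur atom.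

One definition serves both members: right-hand side less left-hand side, taken between the separate, relaxed molecules of the two sides; the structures of reactants and products were optimised once, in the gas phase, and both media use them; only the medium changes; the reaction energies stay electronic and at B3LYP-D3(BJ)/def2-SVP; which member has the lower, that is the more negative, reaction energy is said only for differences above 1.0 kcal/mol.

In the gas phase the reaction energy of the 2-thienyl member is -47.6 kcal/mol and that of the chloro member -52.1 kcal/mol; the difference comes to 4.5 kcal/mol, and the lower value belongs to the chloro member.

For the reaction energy in a conductor-like polarizable continuum model of acetonitrile the calculation returns -47.1 kcal/mol for the 2-thienyl member and -52.7 kcal/mol for the chloro member: the chloro member is lower in reaction energy by 5.6 kcal/mol.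

Subtracting the 2-thienyl member's reaction energy from the chloro member's gives the energy of a formal exchange: the chloro member's reaction forwards, the 2-thienyl member's backwards.

The 2-thienyl member's reaction energy shifts by +0.5 kcal/mol between the gas phase and the conductor-like model of acetonitrile; the chloro member's shifts by -0.6 kcal/mol; the difference was -4.5 kcal/mol and becomes -5.6 kcal/mol: a change of 1.1 kcal/mol.

From 55 reactions of this class 63 pairs were formed and counted: a pair's difference changes by a median of 0.6 kcal/mol, against 0.8 kcal/mol for a reaction energy alone, both as sizes; in eight pairs out of ten the change is 1.8 kcal/mol or less; 57 pairs can be ranked in the gas phase, and in the conductor-like model of acetonitrile the ranking is unchanged in 54, reversed in none and lost, as too close, in 3; this pair is part of that count.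

If a further pair from the class is to be judged, take the difference in the conductor-like model of acetonitrile to be its value in the gas phase: within 1.8 kcal/mol of that value eight times out of ten; the lower member stays the lower in 54 of 57 pairs that can be ranked; the 0.6 kcal/mol of a difference compares with 0.8 kcal/mol for a reaction energy on its own: larger, though not double; the 1.8 kcal/mol reflects how the differences scatter, not how accurate the continuum model is.

Held against that rule, this pair's difference changes by 1.1 kcal/mol, within the rule's 1.8 kcal/mol; the ranking is the same both times: the chloro member lies lower in the gas phase and in the conductor-like model of acetonitrile.

How often such an estimate holds was counted on some computed cases of the class; for further cases it may hold less often.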